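Reading the two drawn molecules, a tert-butyl group sits on the end carbon of the ketene `CC(C)(C)C=[C:1]=[O:9]`. That end carbon also bears one hydrogen and is double-bonded to the central carbon C1, which in turn is double-bonded to O9. The tert-butyl group therefore stands one atom away from C1 and two atoms away from O9. The second ketene, `C[C:6](Cl)=[C:4]=O`, carries a methyl group and a chlorine directly on its end carbon C6. C6 is double-bonded to the central carbon C4, and C4 is double-bonded to its own oxygen, which has no label.

In this one step, C6 of the methyl chloro ketene bonds to C1 of the tert-butyl ketene, so the new bond C6-C1 forms. The new bond C4-O9 forms in the same step and closes the ring. C6-C4 drops to a single bond, and C1-O9 drops to a single bond.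

The product is `CC(C)(C)/C=[C:1]1\[O:9][C:4](=O)[C@@:6]1(C)Cl`. It contains every atom of the two ketenes, and nothing leaves. Its ring has four members: three carbons and one oxygen.

Going round the ring, C1 is bonded to O9, O9 to C4, C4 to C6, and C6 back to C1. C4 keeps the double bond to its own oxygen, which makes the ring a cyclic ester. C1 keeps its double bond to the old end carbon, now outside the ring, and that carbon still bears the hydrogen and the tert-butyl group. The methyl group and the chlorine stay on C6, which now has four different groups around it: methyl, chlorine, C1 and C4.

For this reaction's class there is a card, counted over 30 reactions that we computed ourselves; as drawn, each is a [2+2] cycloaddition of two ketenes to a 4-alkylidene beta-lactone (the diketene type), and each has a path that joins its two ends; all of them pair ketene or a monosubstituted ketene with a disubstituted ketene, come from parent structures in which the group on the end carbon of one ketene and the second group, beside methyl, on the end carbon of the other are varied, and have 11 to 14 non-hydrogen atoms in all. The level is ωB97M-V/def2-TZVP//B3LYP-D3(BJ)/def2-SVP in the gas phase, the energies are electronic, and a barrier counts from the separated molecules. From 10.9 kcal/mol to 21.1 kcal/mol run the middle eight tenths of the card's barriers; the median of all is 16.6 kcal/mol. As an estimate for a member left out, the median of the others has a mean absolute error of 3.7 kcal/mol; for 33% of the members it lies within two kcal/mol. Made without this reaction, the estimate is 16.6 kcal/mol. The calculation gives a barrier of 18.1 kcal/mol. That lies inside the span of the card's middle eight tenths. The estimate came out 1.5 kcal/mol too low, a miss smaller than the card's mean error of 3.7 kcal/mol. At the saddle point, C6-C1 measures 1.65 Å to 2.11 Å in eight of ten of the card's reactions, 1.91 Å by the card's estimate and 1.77 Å in the calculation; C4-O9 measures 2.09 Å to 2.48 Å in eight of ten of the card's reactions, 2.35 Å by the card's estimate and 2.60 Å in the calculation. Judged by how far the bond changes have come, the transition state is early.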